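Start with the groups around the reacting atoms. In `C[N+:2](=[CH2:5])[N-:9]C(=O)c1ccccc1` the methylene carbon C5 is doubly bonded to N2, which carries a methyl group and a formal positive charge. N2 is bonded in turn to N9, which carries the formal negative charge and a benzoyl group. The other molecule, `[CH:6]#[CH:1]`, is plain acetylene, with only a hydrogen on each of C6 and C1.

To reach `C[N:2]1[CH2:5][CH:6]=[CH:1][N:9]1C(=O)c1ccccc1`, two new bonds are needed. C5-C6 forms at the methylene end, and N9-C1 forms at the acylated nitrogen. C5-N2 drops to a single bond, and the triple bond C6-C1 is drawn as a double bond in the product. C5, N2 and N9 from one molecule and C6 and C1 from the other end up in a five-membered ring, with the methyl and benzoyl groups on neighbouring nitrogens.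

What does a bench chemist want from the calculation? How high is the climb to the saddle point, and how far does that number depend on the level chosen for the energy? The saddle point and the minima were optimised once only, and every other level is a single-point energy on those structures. One convention before any energies: the level is B3LYP-D3(BJ)/def2-SVP in the gas phase and the energies are given in electronic energy, unless something else is named; a barrier is counted from the separated molecules.

The shifts come before the barriers, going through the levels by name. Keeping the same functional with the other basis set, set against B3LYP-D3(BJ)/def2-SVP, B3LYP-D3(BJ)/6-31G(d)//B3LYP-D3(BJ)/def2-SVP lowers the barrier, counted from the separated molecules, by 1.4 kcal/mol, both in electronic energy in the gas phase. Next come the two levels built on a second functional. Set against B3LYP-D3(BJ)/def2-SVP, M06-2X/6-311+G(d,p)//B3LYP-D3(BJ)/def2-SVP raises the barrier, counted from the separated molecules, by 3.4 kcal/mol, both in electronic energy in the gas phase. Set against B3LYP-D3(BJ)/def2-SVP, M06-2X/def2-TZVP//B3LYP-D3(BJ)/def2-SVP raises the barrier, counted from the separated molecules, by 4.5 kcal/mol, both in electronic energy in the gas phase. Then the two levels built on a third functional. Set against B3LYP-D3(BJ)/def2-SVP, ωB97X-D/6-311+G(d,p)//B3LYP-D3(BJ)/def2-SVP raises the barrier, counted from the separated molecules, by 4.3 kcal/mol, both in electronic energy in the gas phase. Set against B3LYP-D3(BJ)/def2-SVP, ωB97X-D/def2-TZVP//B3LYP-D3(BJ)/def2-SVP raises the barrier, counted from the separated molecules, by 5.2 kcal/mol, both in electronic energy in the gas phase.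

What are the barriers themselves, in the same order? For this saddle point, with the saddle point and the minima on both sides kept as optimised at B3LYP-D3(BJ)/def2-SVP, the barrier in electronic energy above the separated molecules in the gas phase comes to 5.4 kcal/mol at B3LYP-D3(BJ)/def2-SVP, 4.1 kcal/mol at B3LYP-D3(BJ)/6-31G(d), 8.8 kcal/mol at M06-2X/6-311+G(d,p), 9.9 kcal/mol at M06-2X/def2-TZVP, 9.8 kcal/mol at ωB97X-D/6-311+G(d,p) and 10.6 kcal/mol at ωB97X-D/def2-TZVP.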